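A: Start from the drawing, `C[C:3](=[CH2:7])[N:8]([OH:5])[NH:9]N`. C3 carries a methyl group, the methylene end C7 through a double bond, and N8. N8 holds the hydroxyl group, O5 with H5, and the hydrazine nitrogen N9, which bears a terminal amino group.

B: And the other side?

A: The product is `C[C:3]([CH3:7])([N:8]=[O:5])[NH:9]N`. C7 has become a methyl group, N9 sits on C3, and N8 is left on C3 as a nitroso group.

B: Name the bonds, then.

A: C7-H5 forms and N9-C3 forms. O5-H5 breaks and N8-N9 breaks. N8-O5 rises to a double bond, and C3-C7 drops to a single bond. The reacting atoms make a ring of six atoms at the saddle point.

B: What would somebody say who had only these drawings?

A: A forecaster reasoned that moving the hydrogen should be the easier part. It thought that the cyclic route from O5 to C7 would suit such a transfer. The forecaster argued that C3 would become short of electrons only once H5 had largely arrived at C7. It reasoned that the shift of N9 could begin only then. The forecaster therefore expected the hydrogen transfer to come ahead of the cleavage of the nitrogen-nitrogen bond, and it expected a profile in two stages through a single saddle point.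

B: And the position of that saddle point?

A: The forecaster pictured it midway in overall progress, with the hydrogen caught between its two partners. For the height, it reasoned that the cleavage and the tight geometry of the shift would cost energy, while it thought that the nitroso group and the cyclic relay would keep the cost down.

B: Now the calculation. Conventions, please.

A: Throughout, energies are given in electronic energy at B3LYP-D3(BJ)/def2-SVP in the gas phase, unless something else is named, and a barrier is counted from the minimum at the reactant end of the path. Also, the bond orders are of Wiberg's kind, in the IAO basis.

B: Where do the four atoms pairs stand at the start of the stretch?

A: Look at how distant H5 still is from C7, and N9 from C3: at 1% of the stretch of the path in which the bonds change the electronic energy at B3LYP-D3(BJ)/def2-SVP in the gas phase is 28.0 kcal/mol above the minimum at the reactant end of the path, with C7-H5 at 2.15 Å (bond order 0.02), N9-C3 at 2.11 Å (0.05), O5-H5 at 0.97 Å (0.83), N8-N9 at 1.52 Å (0.88).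

B: How high is the top?

A: The path passes over a 56.3 kcal/mol barrier in electronic energy above the minimum at the reactant end of the path at B3LYP-D3(BJ)/def2-SVP in the gas phase. On the same geometries the second method yields a 56.6 kcal/mol barrier in electronic energy above the minimum at the reactant end of the path at ωB97M-V/def2-TZVP//B3LYP-D3(BJ)/def2-SVP in the gas phase.

B: So, about the height.

A: The blind forecast of 36.0 kcal/mol for the barrier in electronic energy above the minimum at the reactant end of the path at B3LYP-D3(BJ)/def2-SVP in the gas phase came out 20.3 kcal/mol too low.

B: Where along the stretch is the saddle point?

A: In the calculation the transition state lies at 46% of the stretch of the path in which the bonds change. Regarding its character, the blind forecast that the transition state would be central does not hold: judged by how far the bond changes have come, the transition state is early.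

B: What of the two bonds to H5?

A: Along the path O5-H5 and C7-H5 change together. For the two bonds of N9, along the path N8-N9 lags behind N9-C3.

B: Show me a point beyond the top, with an eye on N8-N9.

A: Compare its bond order there with those of the two new bonds: at 73% of the stretch of the path in which the bonds change the electronic energy at B3LYP-D3(BJ)/def2-SVP in the gas phase is 19.1 kcal/mol above the minimum at the reactant end of the path, with C7-H5 at 1.11 Å (bond order 0.88), N9-C3 at 1.51 Å (0.87), O5-H5 at 1.87 Å (0.06), N8-N9 at 1.80 Å (0.40).

B: Is the sequence of hydrogen arrival and nitrogen-nitrogen cleavage decided?

A: Turning to that sequence: the blind forecast that C7-H5 would change before N8-N9 along the path has the numbers leaning its way: they put C7-H5 ahead, though not by enough on every measure for a firm call.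

B: And the profile as a whole?

A: The forecast that the path would run in two stages does not hold: the path has a single stage.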